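Notes to self on this one. At the reactant end of the path there is a single open chain, `F/[CH:5]=[CH:1]/CCC/[CH:6]=[CH:4]/[C:3](Cl)=[CH2:2]`. C5 carries the fluorine and is double-bonded to C1. Three methylene groups link C1 to C6. C6 is double-bonded to C4, C4 is singly bonded to C3, C3 carries the chlorine, and C3 is double-bonded to the terminal methylene carbon C2. So the diene part runs C2, C3, C4, C6, and the remaining double bond of the chain is C5-C1, tied to that diene by the three-carbon tether.

Written out, the step is `F/[CH:5]=[CH:1]/CCC/[CH:6]=[CH:4]/[C:3](Cl)=[CH2:2]>>F[C@H:5]1[CH2:2][C:3](Cl)=[CH:4][C@H:6]2CCC[C@@H:1]21`. The step drawn here, read from left to right, is an intramolecular Diels-Alder reaction.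

Now read the two sides against each other. C2-C5 forms. C6-C1 forms. Those are the two new bonds. In the drawn product C3-C4 rises to a double bond. C2-C3 drops to a single bond, C4-C6 drops to a single bond, and C5-C1 drops to a single bond. The ring closed by the new bonds runs through C5, C2, C3, C4, C6 and C1, with the chlorine still on C3 and the fluorine still on C5. The tether and the atoms it joins make the second ring. Counted on the drawn product alone, that is a six-membered ring fused to a five-membered ring.

Bookkeeping for everything below: the level is B3LYP-D3(BJ)/def2-SVP in the gas phase, the energies are given in electronic energy and a barrier is counted from the minimum at the reactant end of the path, unless something else is named. Also, the charges are IAO charges and the bond orders are of Wiberg's kind, in the IAO basis.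

Where does the transition state lie? The transition state is reached at 42% of the stretch of the path in which the bonds change. The atoms to watch there are C2 and C5, and C6 and C1: once 42% of the stretch of the path in which the bonds change lies behind, the electronic energy at B3LYP-D3(BJ)/def2-SVP in the gas phase has come to 24.7 kcal/mol above the minimum at the reactant end of the path; C2-C5 measures 2.25 Å (bond order 0.36), C6-C1 measures 2.23 Å (0.33).

How high is the barrier? The calculation gives a barrier of 24.7 kcal/mol in electronic energy above the minimum at the reactant end of the path at B3LYP-D3(BJ)/def2-SVP in the gas phase. Beside it stands a barrier of 28.3 kcal/mol in electronic energy above the minimum at the reactant end of the path at ωB97M-V/def2-TZVP//B3LYP-D3(BJ)/def2-SVP in the gas phase. The path has a single stage.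

How far have the two forming bonds come at the transition state? At the transition state the two forming bonds stand, on average, at 35% of their change in bond order; under 40% counts as early and over 60% as late, so it is early; the per cent of the stretch measures something else, the place on the way. The two rings meet at C6-C1, and the saddle point has a trans ring fusion.

Then C2-C5 and C6-C1 once more: once 95% of the stretch of the path in which the bonds change lies behind, the electronic energy at B3LYP-D3(BJ)/def2-SVP in the gas phase has come to 16.3 kcal/mol below the minimum at the reactant end of the path; C2-C5 measures 1.68 Å (bond order 0.93), C6-C1 measures 1.72 Å (0.89).

At 95% of that stretch the path is not yet at its end: the energy there lies 21.3 kcal/mol above the minimum at the product end of the path. The step comes with a -37.6 kcal/mol reaction energy in electronic energy between the minima at the two ends of the path at B3LYP-D3(BJ)/def2-SVP in the gas phase.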